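Start with the drawings. In the azide `Fc1c(F)c(F)c([N:7]=[N+:6]=[N-:5])c(F)c1F` the pentafluorophenyl ring sits on N7, N6 is the central nitrogen, and N5 is the terminal nitrogen, with nothing attached beyond N6. In the alkene `CC(=O)O[CH:3]=[CH2:2]` the acetoxy oxygen sits on C3, and C2 is the unsubstituted methylene end. The three nitrogens span the two carbons, so a five-membered ring closes, and the two ends can pair up in two ways.

Way one, substituted carbon at substituted nitrogen: `Fc1c(F)c(F)c([N:7]=[N+:6]=[N-:5])c(F)c1F.CC(=O)O[CH:3]=[CH2:2]>>CC(=O)O[C@H:3]1[N:7](c2c(F)c(F)c(F)c(F)c2F)[N:6]=[N:5][CH2:2]1`. Here N7-C3 forms and N5-C2 forms, giving `CC(=O)O[C@@H:3]1[CH2:2][N:5]=[N:6][N:7]1c1c(F)c(F)c(F)c(F)c1F`. In this product C3 carries both the acetoxy oxygen and N7, and the ring runs on through N6 and N5 to C2.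

Way two, substituted carbon at terminal nitrogen: `Fc1c(F)c(F)c([N:7]=[N+:6]=[N-:5])c(F)c1F.CC(=O)O[CH:3]=[CH2:2]>>CC(=O)O[C@@H:3]1[N:5]=[N:6][N:7](c2c(F)c(F)c(F)c(F)c2F)[CH2:2]1`. Here N7-C2 forms and N5-C3 forms, giving `CC(=O)O[C@H:3]1[CH2:2][N:7](c2c(F)c(F)c(F)c(F)c2F)[N:6]=[N:5]1`. Now C3 carries the acetoxy oxygen and N5, and the aryl-bearing N7 sits on C2. On both ways C2-C3 drops to a single bond, and so does N7-N6.

The forecaster reasoned that the oxygen lone pair of the ester group would push density onto C2. It expected that the fluorines would leave the azide strongly electron-poor, and it judged that the filled alkene orbital meeting the empty azide orbital would be the decisive interaction. The forecaster pictured the largest lobe of that empty orbital on N5, with less of it on N7. Matching the large lobes should pair N5 with C2 and N7 with C3. The rival pairing would form both new bonds against the natural polarization. The forecaster expected that the substituted carbon at substituted nitrogen path would have the lower barrier; it also guessed a size for the gap.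

Unless something else is named, barriers are counted from the separated molecules and given in electronic energy, in the gas phase, at ωB97M-V/def2-TZVP//B3LYP-D3(BJ)/def2-SVP. On the order of the two barriers, the blind forecast that the substituted carbon at substituted nitrogen path would have the lower barrier holds: the barrier in electronic energy above the separated molecules at ωB97M-V/def2-TZVP//B3LYP-D3(BJ)/def2-SVP in the gas phase on the substituted carbon at terminal nitrogen path, 18.7 kcal/mol, is higher than that on the substituted carbon at substituted nitrogen path, 15.0 kcal/mol. The blind forecast of 3.0 kcal/mol for the gap by which the substituted carbon at substituted nitrogen path would lie below the other, both barriers taken in electronic energy above the separated molecules at ωB97M-V/def2-TZVP//B3LYP-D3(BJ)/def2-SVP in the gas phase, came out 0.7 kcal/mol too small, which counts as a hit.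

Now to the transition states themselves. Each path brings the reacting atoms into a ring of five atoms. The transition state is early in both paths. Taking the new bonds path by path, N5-C2 at the transition state of the substituted carbon at substituted nitrogen path, 2.08 Å, is shorter than N7-C3, 2.20 Å. Over on the other path, N7-C2 at the transition state of the substituted carbon at terminal nitrogen path, 2.11 Å, and N5-C3, 2.13 Å, are about the same.

Back to the energies, with both paths side by side. The substituted carbon at substituted nitrogen path is favoured over the substituted carbon at terminal nitrogen path, of the paths computed. In numbers, the barrier in electronic energy above the separated molecules at ωB97M-V/def2-TZVP//B3LYP-D3(BJ)/def2-SVP in the gas phase of the substituted carbon at terminal nitrogen path lies 3.7 kcal/mol above that of the substituted carbon at substituted nitrogen path. For comparison, the barrier in electronic energy above the separated molecules at B3LYP-D3(BJ)/def2-SVP in the gas phase on the substituted carbon at terminal nitrogen path, 12.7 kcal/mol, is higher than that on the substituted carbon at substituted nitrogen path, 8.6 kcal/mol. Now the two ring products: the reaction energy in electronic energy between the separate, relaxed molecules of the two sides at ωB97M-V/def2-TZVP//B3LYP-D3(BJ)/def2-SVP in the gas phase on the substituted carbon at terminal nitrogen path, -30.3 kcal/mol, is higher than that on the substituted carbon at substituted nitrogen path, -36.3 kcal/mol.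

Remaining question: how is charge spread over the reacting atoms at the two saddle points? The charges are IAO charges and the bond orders are of Wiberg's kind, in the IAO basis, at B3LYP-D3(BJ)/def2-SVP. Start with the carbons. One saddle point carries 0.08 e on C3 at the transition state of the substituted carbon at substituted nitrogen path beside -0.31 e on C2. The other carries 0.04 e on C3 at the transition state of the substituted carbon at terminal nitrogen path beside -0.26 e on C2. The terminal nitrogen comes next, with -0.13 e on N5 at the transition state of the substituted carbon at substituted nitrogen path and then -0.15 e on N5 at the transition state of the substituted carbon at terminal nitrogen path. For the aryl-bearing nitrogen, the charge on N7 at the transition state of the substituted carbon at terminal nitrogen path, -0.16 e, is more positive than that at the transition state of the substituted carbon at substituted nitrogen path, -0.21 e.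

Does the charge on N7 at the transition state go along with the barrier?

In this pair the lower barrier in electronic energy above the separated molecules at ωB97M-V/def2-TZVP//B3LYP-D3(BJ)/def2-SVP in the gas phase goes with the more negative charge on N7 at the transition state.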